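`C[C:6](C)=[C:2]=O.COC[C:4]#[CH:1]`

Two methyl groups sit on C6 of the ketene `C[C:6](C)=[C:2]=O`, and C2, the next atom along, carries the oxygen. In the alkyne `COC[C:4]#[CH:1]`, a methoxymethyl group sits on C4 and a hydrogen on C1. The product side holds one molecule, `COC[C:4]1=[CH:1][C:2](=O)[C:6]1(C)C`.

As drawn, from left to right, this step is a [2+2] cycloaddition of a ketene with an alkyne to a cyclobutenone.

Which atoms of the two molecules are joined? The bonds new on the product side are C6-C4 and C2-C1: two bonds form, each between a ketene carbon and an alkyne carbon. C2, the carbon bearing oxygen, is joined to C1, the alkyne carbon with the hydrogen. C6, the carbon with the two methyl groups, is joined to C4, the alkyne carbon with the methoxymethyl group.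

What becomes of the multiple bonds between these atoms? C6-C2, a double bond in the ketene, drops to a single bond. C1-C4, a triple bond in the alkyne, stands as a double bond in the product. Each of these two pairs of atoms stays bonded, and the drawing shows no bond broken outright.

What do the new bonds close? The product holds a ring of four carbon atoms.

A single level serves throughout, B3LYP-D3(BJ)/def2-SVP in the gas phase, for geometries and harmonic frequencies too; both reaction energies are differences between the separate, relaxed molecules of the two sides, product side less reactant side; the class is one in which two molecules become one; each species counts as an ideal gas at 1 atm, 298.15 K. This step has an electronic reaction energy of -47.9 kcal/mol; in free energy it stands at -31.1 kcal/mol: a correction of +16.8 kcal/mol. Two molecules end as one, so free motion has turned into vibration: the entropy term alone comes to +13.8 kcal/mol; the rest of the correction, +3.0 kcal/mol, is zero-point energy and thermal enthalpy. Over 22,021 computed steps of every class in which two molecules become one (up to 28 non-hydrogen atoms), the middle one of the corrections is +18.1 kcal/mol; four in five stay between +16.1 kcal/mol and +19.7 kcal/mol; without a class to go by, the estimate is the electronic reaction energy plus 18.1 kcal/mol, give or take 2.0 kcal/mol. That count is mostly of cycloadditions, though, and a whole class of any kind can lie outside its margin, often at about 15 kcal/mol. The 76 steps counted for this class have their median correction at +15.9 kcal/mol, and four in five of the corrections lie between +15.0 kcal/mol and +17.3 kcal/mol; the step told here stands inside that range. Knowing the class sharpens the estimate: add 15.9 kcal/mol to the electronic reaction energy of a further step to reach the one in free energy, margin 1.4 kcal/mol, as far as that range reaches from the median; such a margin covers the correction alone and says nothing of how accurate either reaction energy is. For this step the count of molecules alone leads to -29.8 kcal/mol, the calculation to -31.1 kcal/mol: a gap of 1.3 kcal/mol, inside the count's margin of 2.0 kcal/mol. By the class's median, -47.9 kcal/mol plus 15.9 kcal/mol, the estimate for this step is -32.0 kcal/mol: a gap of 0.9 kcal/mol to the computed -31.1 kcal/mol, inside the class's margin of 1.4 kcal/mol; the nearer estimate is the class's.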